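`[CH2:5]=[NH+:8][CH2-:3].CC(C)(C)O/[CH:1]=[CH:6]\C`

Which bonds have to be made and broken between C5, C6, C1 and C3 in `[CH2:5]=[NH+:8][CH2-:3].CC(C)(C)O/[CH:1]=[CH:6]\C>>CC(C)(C)O[C@H:1]1[CH2:3][NH:8][CH2:5][C@H:6]1C`?

The step drawn here, read from left to right, is a 1,3-dipolar cycloaddition of an azomethine ylide to an alkene.

Two bonds form: C5-C6 and C3-C1. None breaks as drawn; C5-N8 drops to a single bond and C6-C1 drops to a single bond.

What sits at the reacting atoms of the ylide? C5 is a methylene end, doubly bonded to N8. N8 carries one hydrogen and the formal positive charge. C3 is the other methylene end, singly bonded to N8, and it carries the formal negative charge.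

And what sits at the alkene? C1 bears one hydrogen and the oxygen of a tert-butoxy group. C6 bears one hydrogen and a methyl group. These two groups are drawn cis across C6-C1.

What does the product hold that is new? A saturated five-membered ring stands in it, a pyrrolidine, in which C5 and C3 are methylene groups flanking a neutral N8 that bears one hydrogen, while C1 with its tert-butoxy group and C6 with its methyl group are adjacent stereocentres.

Harmonic frequencies, geometries and energies all come from B3LYP-D3(BJ)/def2-SVP, gas phase; both barriers are heights above the separated molecules; throughout this class two molecules meet at the saddle point. The transition state computed for this step is the endo one; the exo one lies lower in energy.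

Vibrations keep half a quantum each even at absolute zero: the zero-point energy; its change on the way to the saddle point goes into the barrier.

With zero-point energy the barrier of this step reads 4.6 kcal/mol, in electronic energy 2.8 kcal/mol: they differ by the correction, +1.8 kcal/mol.

Four in five corrections among 170 counted steps of this class fall between +1.1 kcal/mol and +1.9 kcal/mol; the median is +1.5 kcal/mol; the step told here lies inside that range.

Adding 1.5 kcal/mol to the electronic barrier of each of these steps gave the one with zero-point energy to within 0.4 kcal/mol in at least four cases in five: the margin to keep.

For this step the sum is 4.3 kcal/mol, the computed barrier 4.6 kcal/mol: a gap of 0.3 kcal/mol, inside the margin.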